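`C[C:9](C)=[CH2:8].C[C:2](=[O:5])[O:7][OH:4]>>C[C:9]1(C)[CH2:8][O:4]1.C[C:2]([OH:5])=[O:7]`

`CS[C:9](C)=[CH2:8].C[C:2](=[O:5])[O:7][OH:4]>>CS[C@:9]1(C)[CH2:8][O:4]1.C[C:2]([OH:5])=[O:7]`

The two reactions drawn here belong to one class: read from left to right, each is an epoxidation of an alkene by a peracid (the Prilezhaev reaction).

The single change between the two structures lies on C9: the methyl member carries a methyl group there, and the methylthio member carries a methylthio group, joined to C9 through its sulfur atom. C9 is an alkene carbon that gains a bond to O4, which places the varied group directly on a reacting atom. In both members C9 also bears a methyl group that stays unchanged, and the other alkene carbon, C8, is a methylene end. The oxidant in both is peracetic acid: C2 bears a methyl group, the carbonyl oxygen O5 and the peroxide oxygen O7, and O7 is joined to the hydroxyl oxygen O4, which bears H4. The same bonds change in both reactions. C8-O4 and C9-O4 form, and O4 comes to bridge the two alkene carbons, while H4-O5 forms as well. The O4-H4 bond and O4-O7 break. C8-C9 drops to a single bond, C2-O5 drops to a single bond, and O7-C2 rises to a double bond. One product is an epoxide, a three-membered ring with both substituents on one carbon. The other product, common to both members, is acetic acid.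

The zero of both barriers is the separated molecules; both kinds of energy are computed on one set of geometries, optimised at B3LYP-D3(BJ)/def2-SVP, with the harmonic frequencies from there; at 1.0 kcal/mol or less a gap counts as too close to call; all barriers here come from one level, B3LYP-D3(BJ)/def2-SVP, in the gas phase; 298.15 K and 1 atm, ideal gas, are the conditions of the free energies; the free energy, unlike the electronic energy, counts that two separate molecules give up free motion to reach one saddle point.

In electronic energy the calculation gives 10.9 kcal/mol for the methyl member and 7.6 kcal/mol for the methylthio member; between the two lies a gap of 3.3 kcal/mol, the methylthio member being the lower.

In free energy, the methyl member has a barrier of 20.7 kcal/mol and the methylthio member one of 18.4 kcal/mol: the methylthio member has the lower barrier, by 2.3 kcal/mol.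

The change from electronic energy to free energy moves the methyl member's barrier by +9.8 kcal/mol and the methylthio member's by +10.8 kcal/mol; taken as the methylthio member's barrier less the methyl member's, the gap is -3.3 kcal/mol in electronic energy and -2.3 kcal/mol in free energy, a move of 1.0 kcal/mol.

With 551 pairs of 404 reactions of this class counted, by size, the median move is 10.9 kcal/mol for a barrier and 0.3 kcal/mol for a gap, and eight gaps of ten move by 0.8 kcal/mol or less; among the 390 pairs with a called gap in electronic energy the order is the same in free energy for 361, the other way round for none and too close to call for 29; this pair is one of those counted.

When a further pair of the class is taken up, carry the gap over from electronic energy to free energy unchanged and allow 0.8 kcal/mol, which covers eight cases of ten; a single barrier is another matter: its median move, 10.9 kcal/mol, is at least twice the gap's, 0.3 kcal/mol; what is counted is what the change of the kind of energy does to a pair's gap, not the error of the harmonic treatment.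

The gap of this pair moves by 1.0 kcal/mol, which lies beyond the 0.8 kcal/mol that covers eight cases of ten; the pair's order holds: the methylthio member has the lower barrier in electronic energy and in free energy.

How often such an estimate holds was counted on some computed cases of the class; for further cases it may hold less often.

Outside that comparison, on the same geometries, ωB97M-V/def2-TZVP gives electronic barriers of 21.7 kcal/mol for the methyl member and 20.6 kcal/mol for the methylthio member, though it may overshoot there. In free energy, by the same corrections as above, they become 31.5 kcal/mol for the methyl member and 31.4 kcal/mol for the methylthio member, so there the two barriers are too close to rank.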